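The forecaster thought, on seeing the two structures side by side, of a cycloaddition in which four carbons of one molecule meet two of the other. Let us put the molecules on the board before we follow that thought: partner A is `[CH2:3]=[CH:5]/[CH:7]=[CH:4]/Cl`, which bears C3, C4, C5 and C7, and partner B is `N#C/[CH:9]=[CH:2]\C#N`, which bears C2 and C9. As drawn, the chlorine stands on C4, C3 is a plain methylene end, and C2 and C9 each carry one cyano group. C3-C9 forms and C4-C2 forms, so a six-membered carbocycle closes. In the same step C5-C7 rises to a double bond, while C3-C5, C7-C4 and C9-C2 each drop to a single bond.

Now the reasoning toward the numbers. The forecaster reasoned that the two cyano groups would pull electron density out of their alkene and make it a good acceptor. It thought that the chlorine would give with one hand and take with the other, so that its molecule would be only weakly activated. From that pairing the forecaster expected a barrier somewhat under that of the unsubstituted parent reaction, in the middle of what activated cycloadditions usually show. For the geometry, the forecaster argued that the chlorinated terminus should be the harder one to approach. It expected the new bond at the unsubstituted terminus to be the shorter of the two at the saddle point, and it expected the bond at the chlorinated carbon to be the longer. The forecaster judged that both distances would still stand well away from a finished single bond, and it concluded that the saddle point would come early.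

We turn to the optimised saddle point, where the reacting atoms form a ring of six atoms in the exo arrangement. At the methylene end we find C3-C9 measuring 2.17 Å at the transition state, against C3-C9 measuring 1.54 Å at the product end of the path. The blind forecast of 2.15 Å for C3-C9 at the transition state was 0.02 Å too short, which counts as a hit. At the chlorinated carbon the same structure has C4-C2 measuring 2.32 Å. For this second distance, the forecast of 2.35 Å for C4-C2 was 0.03 Å too long, which counts as a hit.

How far along are the two new bonds in terms of bond order? A word on definitions: the charges are IAO charges and the bond orders are of Wiberg's kind, in the IAO basis, at B3LYP-D3(BJ)/def2-SVP. By that count C3-C9 has made 41% of its change in bond order at the transition state, and C4-C2 has made 33% of its change in bond order. We can add that on average the two forming bonds stand at 37% of their change in bond order. On the position of the saddle point along the path, the blind forecast that the transition state would be early holds: the transition state is early.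

That leaves the height of the climb. Our convention, said once: the level is ωB97X-D/def2-TZVP//B3LYP-D3(BJ)/def2-SVP in the gas phase and the energies are given in electronic energy, unless something else is named; a barrier is counted from the separated molecules. The calculation gives a barrier of 20.0 kcal/mol in electronic energy above the separated molecules at ωB97X-D/def2-TZVP//B3LYP-D3(BJ)/def2-SVP in the gas phase. Set against that number, the blind forecast of 14.0 kcal/mol for the barrier in electronic energy above the separated molecules at ωB97X-D/def2-TZVP//B3LYP-D3(BJ)/def2-SVP in the gas phase was 6.0 kcal/mol too low.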